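`Oc1ccc([C:2]2=[CH:9][CH2:7][CH2:5]2)cc1`

A para-hydroxyphenyl group sits on C2, one of the two alkene carbons of a four-membered carbocycle, in the step drawn as `Oc1ccc([C:2]2=[CH:9][CH2:7][CH2:5]2)cc1>>Oc1ccc([C:2]([CH:9]=[CH2:7])=[CH2:5])cc1`. The step drawn here, read from left to right, is an electrocyclic ring opening of a cyclobutene. The reactant, `Oc1ccc([C:2]2=[CH:9][CH2:7][CH2:5]2)cc1`, is a phenol whose ring carbon para to the hydroxyl group is bonded to C2. The four-membered ring runs from C2 through C9 and C7 to C5 and closes back on C2. C2 bears the aryl group and no hydrogen, while C9, its partner in the ring double bond, bears one hydrogen. C7 and C5 are methylene carbons, each with two hydrogens, and they are bonded to each other. No further substituent stands on the four-membered ring. The hydroxyl group lies on the aryl ring, on the carbon para to the one bonded to C2, and neither it nor the aryl ring has a bond that changes in this step. One bond is lost: C7-C5 breaks, and the ring opens at that edge. The other three changes are changes of bond order among atoms that stay bonded. C7-C9 rises to a double bond. C2-C5 rises to a double bond. C9-C2 drops to a single bond. The drawn structures fix which bonds differ between the two ends of the step; they are silent on the path between those ends. The product, `[CH2:7]=[CH:9][C:2](=[CH2:5])c1ccc(O)cc1`, is an open-chain diene in which C2 bears the aryl group, the methylene end C5 and the vinyl unit of C9 and C7. Counted from the reactant at its lowest located minimum: electronic energies, gas phase, geometries from B3LYP-D3(BJ)/def2-SVP throughout. The barrier of this step: 37.1 kcal/mol at M06-2X/def2-TZVP; 37.1 kcal/mol at ωB97M-V/def2-TZVP; the move, 0.0 kcal/mol. Of its class 208 steps are computed alike: for them that move has a median of +0.3 kcal/mol, and eight of ten lie between 0.0 kcal/mol and +0.9 kcal/mol: this step lies at the lower edge of that span. Between M06-2X/def2-TZVP and ωB97M-V/def2-TZVP the class's median move is small, +0.3 kcal/mol: on a next step of this class computed alike it is the allowance that counts: 0.6 kcal/mol around the barrier at M06-2X/def2-TZVP with the median added, as in eight of ten or more of these steps. For this step too the sum came within the allowance: 37.4 kcal/mol, 0.3 kcal/mol from its barrier at ωB97M-V/def2-TZVP.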